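In `FC(F)(F)[C:2]([CH:9]=[CH2:3])=[CH2:8].Fc1cc(F)cc(C[CH:5]=[O:6])c1>>Fc1cc(F)cc(C[C@H:5]2[CH2:3][CH:9]=[C:2](C(F)(F)F)[CH2:8][O:6]2)c1`, the trifluoromethyl group stands on C2, the inner diene carbon that carries the methylene end C8, and C9 links C2 to the other methylene end C3. In the other molecule, a methylene group joins a difluorophenyl ring to the aldehyde carbon C5, which is double-bonded to O6. As drawn, from left to right, this step is a hetero-Diels-Alder reaction of a diene with a heterodienophile. Two new bonds must form, C3-C5 and C8-O6. C9-C2 rises to a double bond, and C3-C9, C2-C8 and C5-O6 each drop to a single bond. The drawn product holds a ring of six atoms: C5, C3, C9, C2, C8 and O6. At the transition state the reacting atoms form a ring of six atoms, in the endo arrangement.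

The forecaster reasoned that the trifluoromethyl group would lower the highest occupied orbital of the diene and make it a poor donor. The forecaster thought the aldehyde carbonyl electron-poor as well. Neither partner would then be well matched. With no Lewis acid present, the barrier was expected to stand above that of an all-carbon analogue. For the reaction energy, the forecaster reasoned that two pi bonds would give way to two sigma bonds. That exchange should release energy. The release would be smaller than in the all-carbon version. Lost diene conjugation and the poor diene should reduce the driving force further.

The height of the barrier needs a convention. Unless the sentence names something else, read every energy as electronic energy at ωB97M-V/def2-TZVP on geometries from B3LYP-D3(BJ)/def2-SVP in the gas phase and every barrier as measured from the separated molecules. The calculation finds a barrier of 21.2 kcal/mol at ωB97M-V/def2-TZVP//B3LYP-D3(BJ)/def2-SVP in the gas phase, in electronic energy, above the separated molecules. On the height of this climb, the blind forecast of 28.5 kcal/mol for the barrier in electronic energy above the separated molecules at ωB97M-V/def2-TZVP//B3LYP-D3(BJ)/def2-SVP in the gas phase turned out 7.3 kcal/mol too high.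

The minimum at the reactant end of the path offers a second zero, and from there the saddle point stands at a barrier of 25.6 kcal/mol at ωB97M-V/def2-TZVP//B3LYP-D3(BJ)/def2-SVP in the gas phase, in electronic energy, above the complex of the two partners. Counted from the complex of the two partners the barrier in electronic energy at B3LYP-D3(BJ)/def2-SVP in the gas phase is 6.8 kcal/mol higher than counted from the separated molecules. The depth of the complex is no sharp number here: in a double-zeta basis close partners borrow each other's basis functions, and that lowers both the complex and the transition state by a few kcal/mol against the separated molecules.

With the geometries held fixed, the level of theory is the next thing to vary. With the saddle point and the minima on both sides kept as optimised at B3LYP-D3(BJ)/def2-SVP, the barrier in electronic energy above the separated molecules in the gas phase comes to 14.8 kcal/mol at B3LYP-D3(BJ)/def2-SVP, 19.7 kcal/mol at M06-2X/6-311+G(d,p), 16.2 kcal/mol at PBE0-D3(BJ)/def2-TZVP and 21.2 kcal/mol at ωB97M-V/def2-TZVP. With B3LYP-D3(BJ)/def2-SVP as the reference, M06-2X/6-311+G(d,p)//B3LYP-D3(BJ)/def2-SVP gives a barrier, counted from the separated molecules, that is 4.9 kcal/mol higher, in electronic energy in the gas phase. In the same comparison, with B3LYP-D3(BJ)/def2-SVP as the reference, PBE0-D3(BJ)/def2-TZVP//B3LYP-D3(BJ)/def2-SVP gives a barrier, counted from the separated molecules, that is 1.4 kcal/mol higher, in electronic energy in the gas phase.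

Continuum solvent comes last. For acetonitrile, at B3LYP-D3(BJ)/def2-SVP, in electronic energy, a conductor-like polarizable continuum model of acetonitrile in place of the gas phase raises the barrier, counted from the separated molecules, by 2.8 kcal/mol, and at B3LYP-D3(BJ)/def2-SVP, in electronic energy, the SMD (solvation model based on density) continuum model of acetonitrile in place of the gas phase raises the barrier, counted from the separated molecules, by 2.2 kcal/mol. For toluene, at B3LYP-D3(BJ)/def2-SVP, in electronic energy, a conductor-like polarizable continuum model of toluene in place of the gas phase raises the barrier, counted from the separated molecules, by 1.4 kcal/mol, and at B3LYP-D3(BJ)/def2-SVP, in electronic energy, the SMD (solvation model based on density) continuum model of toluene in place of the gas phase raises the barrier, counted from the separated molecules, by 1.3 kcal/mol.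

The step leads to `Fc1cc(F)cc(C[C@H]2CC=C(C(F)(F)F)CO2)c1`. The path ends with a -25.6 kcal/mol reaction energy at ωB97M-V/def2-TZVP//B3LYP-D3(BJ)/def2-SVP in the gas phase, in electronic energy, between the minima at the two ends of the path. The geometry's own level returns a -23.1 kcal/mol reaction energy at B3LYP-D3(BJ)/def2-SVP in the gas phase, in electronic energy, between the minima at the two ends of the path. The two sides, taken apart, show a -30.1 kcal/mol reaction energy at ωB97M-V/def2-TZVP//B3LYP-D3(BJ)/def2-SVP in the gas phase, in electronic energy, between the separate, relaxed molecules of the two sides. The blind forecast of -20.0 kcal/mol for the reaction energy in electronic energy between the separate, relaxed molecules of the two sides at ωB97M-V/def2-TZVP//B3LYP-D3(BJ)/def2-SVP in the gas phase turned out 10.1 kcal/mol too high.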